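The reactant `N[NH:7][O:5][NH2:3]` is a chain of three nitrogen atoms and one oxygen atom. N7 carries H7, an amino group and O5. On the other side of O5 stands N3, which carries H3 and one further hydrogen atom. The two hydrogen atoms that take part are thus held by two nitrogen atoms with a single oxygen atom between them.

The products are `[H][H]` and `[NH2+]=[N:7][O:5][NH-:3]`. Reading one side against the other, three bonds change in the drawing. N7-H7 breaks. N3-H3 breaks. H7-H3 forms, and the two hydrogen atoms leave as one molecule. What stays is drawn with a negative formal charge on N3, and with a positive formal charge on the former amino nitrogen, now doubly bonded to N7. At the saddle point the reacting atoms N7, H7, H3, N3 and O5 form a ring of five atoms.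

The saddle point and the minima on both sides of it were optimised at B3LYP-D3(BJ)/def2-SVP, and every other level enters as a single point on those geometries. Two questions are open. How high is the climb to this ring? How much does the answer move when the level is changed and the geometries are kept?

A convention is needed before any energy is quoted: unless something else is named, an energy here is an electronic energy at B3LYP-D3(BJ)/def2-SVP in the gas phase, and a barrier is counted from the minimum at the reactant end of the path. For the geometry's own level the calculation gives a 65.9 kcal/mol barrier in electronic energy above the minimum at the reactant end of the path at B3LYP-D3(BJ)/def2-SVP in the gas phase. With the same functional and basis set but with the dispersion term left out, it gives a 66.9 kcal/mol barrier in electronic energy above the minimum at the reactant end of the path at B3LYP/def2-SVP//B3LYP-D3(BJ)/def2-SVP in the gas phase. The next functional, with the other basis set, yields a 79.0 kcal/mol barrier in electronic energy above the minimum at the reactant end of the path at M06-2X/def2-TZVP//B3LYP-D3(BJ)/def2-SVP in the gas phase. The last of the four yields a 76.9 kcal/mol barrier in electronic energy above the minimum at the reactant end of the path at ωB97M-V/def2-TZVP//B3LYP-D3(BJ)/def2-SVP in the gas phase.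

The reaction energies are taken in the same order of levels. The geometry's own level gives a reaction energy of 54.7 kcal/mol in electronic energy between the minima at the two ends of the path at B3LYP-D3(BJ)/def2-SVP in the gas phase. Next comes a reaction energy of 54.5 kcal/mol in electronic energy between the minima at the two ends of the path at B3LYP/def2-SVP//B3LYP-D3(BJ)/def2-SVP in the gas phase. The calculation then gives a reaction energy of 65.5 kcal/mol in electronic energy between the minima at the two ends of the path at M06-2X/def2-TZVP//B3LYP-D3(BJ)/def2-SVP in the gas phase. The fourth value is a reaction energy of 64.6 kcal/mol in electronic energy between the minima at the two ends of the path at ωB97M-V/def2-TZVP//B3LYP-D3(BJ)/def2-SVP in the gas phase.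

There remain the shifts of the barrier against the geometry's own level, which apply to this one saddle point alone. According to the calculation, going from B3LYP-D3(BJ)/def2-SVP to B3LYP/def2-SVP//B3LYP-D3(BJ)/def2-SVP, in electronic energy in the gas phase, moves the barrier, counted from the minimum at the reactant end of the path, by 1.0 kcal/mol, which counts as about the same. For the second comparison, going from B3LYP-D3(BJ)/def2-SVP to M06-2X/def2-TZVP//B3LYP-D3(BJ)/def2-SVP, in electronic energy in the gas phase, raises the barrier, counted from the minimum at the reactant end of the path, by 13.1 kcal/mol. For the third, going from B3LYP-D3(BJ)/def2-SVP to ωB97M-V/def2-TZVP//B3LYP-D3(BJ)/def2-SVP, in electronic energy in the gas phase, raises the barrier, counted from the minimum at the reactant end of the path, by 11.0 kcal/mol.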